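`FC(F)(F)[C:2]1=[CH:5][C@@H:6](c2ccccc2)[N:4]=[N:9][CH2:8]1`

A phenyl group sits on C6 and a trifluoromethyl group on C2 in the reaction `FC(F)(F)[C:2]1=[CH:5][C@@H:6](c2ccccc2)[N:4]=[N:9][CH2:8]1>>FC(F)(F)[C:2](/[CH:5]=[CH:6]\c1ccccc1)=[CH2:8].[N:4]#[N:9]`. As drawn, from left to right, this step is a retro-Diels-Alder loss of dinitrogen from a 3,6-dihydropyridazine to a diene. The reactant `FC(F)(F)[C:2]1=[CH:5][C@@H:6](c2ccccc2)[N:4]=[N:9][CH2:8]1` is a six-membered ring whose atoms run in the sequence C2, C5, C6, N4, N9, C8. It holds two double bonds: C5-C2 joins two carbons and N9-N4 joins the two adjacent nitrogens. C6 is a stereocentre bearing one hydrogen, the phenyl group, C5 and N4. C8 is a methylene carbon bonded to N9 and C2, with no substituent beyond its two hydrogens. C5 bears one hydrogen. C2 bears none: its three neighbours are the carbon of the trifluoromethyl group, C5 and C8. The phenyl group therefore stands directly on one of the two carbons bonded to nitrogen, whereas the trifluoromethyl group stands on the ring atom adjacent to the other, C8, and is separated from C6 by C5. Two bonds break, C6-N4 and C8-N9, and these are the two links between the nitrogen pair and the carbon chain. The N9-N4 double bond of the ring becomes the triple bond of dinitrogen, `N#N`. C6-C5 rises to a double bond, C2-C8 rises to a double bond, and C5-C2 drops to a single bond. The open-chain diene `[CH2:8]=[C:2](/[CH:5]=[CH:6]\c1ccccc1)C(F)(F)F` has a terminal methylene at C8 and a C6-C5 double bond drawn Z, with the phenyl group and C2 on the same side; C6 is no longer a stereocentre. Barriers from the reactant at its lowest located minimum, in electronic energy, in the gas phase, on geometries optimised at B3LYP-D3(BJ)/def2-SVP. 8.9 kcal/mol at B3LYP-D3(BJ)/def2-SVP, 13.2 kcal/mol at ωB97M-V/def2-TZVP: this step's barrier moves by +4.3 kcal/mol between the two. Eight of ten of the 326 steps of its class computed alike show a move between +2.5 kcal/mol and +4.4 kcal/mol, with a median of +3.3 kcal/mol: this step lies inside that span. What to allow for on a next step of this class computed alike: 1.1 kcal/mol around the barrier at B3LYP-D3(BJ)/def2-SVP with the class's median added, as in eight of ten or more of these steps. For this step the sum is 12.2 kcal/mol and the barrier at ωB97M-V/def2-TZVP 13.2 kcal/mol: 1.0 kcal/mol apart, within the allowance.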